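Notes to self, starting with what sits on the atoms that react. Take `COc1ccc(C[S@H+:5][Si-:8](C)C)cc1`: sulfur S5 carries H5, the silicon atom Si8 and a methylene carbon, and Si8 carries two methyl groups beside its bond to S5. S5 is drawn with a plus and Si8 with a minus. The methylene carbon leads away from S5 to the 4-methoxyphenyl group.

The whole step as drawn is `COc1ccc(C[S@H+:5][Si-:8](C)C)cc1>>COc1ccc(C[S:5][SiH:8](C)C)cc1`. H5 moves from S5 to Si8: Si8-H5 forms and S5-H5 breaks. Si8-S5 is drawn on both sides of the arrow. On the right, S5 and Si8 are drawn neutral, S5 with two bonds and Si8 with four: the former H5, the two methyl groups and S5. The methylene carbon stays on S5 throughout, and the two methyl groups stay on Si8.

All four members run this same step with the same labels, S5, H5 and Si8. The silicon end is identical in all of them. What varies is the group on the methylene carbon next to S5. In `COCC[SH+][Si-](C)C` that group is methoxymethyl, an open chain with an ether oxygen. In `COc1ccccc1C[SH+][Si-](C)C` it is 2-methoxyphenyl, and in `C[Si-](C)[SH+]Cc1ccccc1F` it is 2-fluorophenyl.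

Sorting by the drawings alone gives a few groupings. Three members put a benzene ring on the methylene carbon, and the methoxymethyl member has the open chain. Three members carry a methoxy group, and the 2-fluorophenyl member carries a fluorine. Counting outward along the shortest path, the methoxymethyl member has two carbons between S5 and its oxygen, the 2-methoxyphenyl member has three, and the 4-methoxyphenyl member has five. The fluorine of the 2-fluorophenyl member also has three carbons between itself and S5. That gives two pairs worth keeping in mind. The 2-methoxyphenyl and 2-fluorophenyl members have the same ring position with a different group on it. The 2-methoxyphenyl and 4-methoxyphenyl members have the same group at a different ring position. As drawn, none of the varied groups is bonded to S5, H5 or Si8 directly.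

Open questions for these notes: how high is the climb for each member? Where do the two pairs land relative to each other? Once the barriers stand, which other quantity changes from member to member along with them?

Energies come next, and they all share one convention. Unless something else is named, barriers are counted from the reactant at its lowest located minimum and given in electronic energy, in the gas phase, at ωB97M-V/def2-TZVP//B3LYP-D3(BJ)/def2-SVP.

Now the climb for all four at once. In rising order of the barrier in electronic energy above the reactant at its lowest located minimum at ωB97M-V/def2-TZVP//B3LYP-D3(BJ)/def2-SVP in the gas phase: the 2-fluorophenyl member, 13.3 kcal/mol; the methoxymethyl member, 15.0 kcal/mol, and the 4-methoxyphenyl member, 15.1 kcal/mol, and the 2-methoxyphenyl member, 15.3 kcal/mol, about the same. The span to keep in mind is a range of 2.0 kcal/mol between the lowest and the highest value of the barrier in electronic energy above the reactant at its lowest located minimum at ωB97M-V/def2-TZVP//B3LYP-D3(BJ)/def2-SVP in the gas phase in the series.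

Where do the two pairs stand in that order? I read them off the line above and move on to a second quantity, the energy of the whole step. Every product carries the same silicon end, with the former H5 on Si8 and neutral atoms at S5 and Si8, and the varied group sits where it sat in the reactant. Going through the drawings in the order they came, the calculation arrives at a reaction energy for the 4-methoxyphenyl member of -55.1 kcal/mol in electronic energy between the reactant and the product, each at its lowest located minimum at ωB97M-V/def2-TZVP//B3LYP-D3(BJ)/def2-SVP in the gas phase. For the open chain there is a reaction energy for the methoxymethyl member of -53.2 kcal/mol in electronic energy between the reactant and the product, each at its lowest located minimum at ωB97M-V/def2-TZVP//B3LYP-D3(BJ)/def2-SVP in the gas phase. Back on the benzene ring, with the methoxy group moved next to the carbon that bears the methylene, the figure is a reaction energy for the 2-methoxyphenyl member of -54.3 kcal/mol in electronic energy between the reactant and the product, each at its lowest located minimum at ωB97M-V/def2-TZVP//B3LYP-D3(BJ)/def2-SVP in the gas phase. With fluorine at that same ring position, the step comes out at a reaction energy for the 2-fluorophenyl member of -56.0 kcal/mol in electronic energy between the reactant and the product, each at its lowest located minimum at ωB97M-V/def2-TZVP//B3LYP-D3(BJ)/def2-SVP in the gas phase.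

Those four stay beside the barrier order for later reading. Next comes the saddle point itself, and for that I need the other convention. Bond orders are Wiberg bond orders in the IAO basis and charges are IAO charges, at B3LYP-D3(BJ)/def2-SVP.

Where on the path does the saddle point stand? The transition state is central in all four members.

Two bonds change at H5, so the next question is how far each has come, and whether one has run ahead of the other. Bond by bond, Si8-H5 stands at 54% of its change in bond order at the transition state of the 4-methoxyphenyl member, and S5-H5 stands at 53% of its change in bond order. For the open chain, Si8-H5 stands at 54% of its change in bond order at the transition state of the methoxymethyl member, and S5-H5 stands at 53% of its change in bond order. With the fluorine on the ring, Si8-H5 stands at 54% of its change in bond order at the transition state of the 2-fluorophenyl member, and S5-H5 stands at 53% of its change in bond order. The remaining drawing has the methoxy group at the ring position next to the methylene-bearing carbon: Si8-H5 stands at 58% of its change in bond order at the transition state of the 2-methoxyphenyl member, and S5-H5 stands at 58% of its change in bond order. At the transition state of the 2-methoxyphenyl member, Si8-H5 and S5-H5 are about equally far along.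

Now a plain distance. The bond that breaks is S5-H5, so how long is it at the saddle point in each member? In rising order of the length of S5-H5 at the transition state: the 2-fluorophenyl member, 1.59 Å, and the 4-methoxyphenyl member, 1.59 Å, and the methoxymethyl member, 1.60 Å, about the same; the 2-methoxyphenyl member, 1.64 Å.

Another quantity to ask about is the charge, atom by atom, at the two atoms that trade H5. Which values does S5, the atom H5 leaves, carry from member to member? The calculation has a charge of -0.07 e on S5 at the transition state of the 4-methoxyphenyl member and a charge of -0.08 e on S5 at the transition state of the methoxymethyl member. The ring members with a group next to the methylene-bearing carbon show a charge of -0.09 e on S5 at the transition state of the 2-methoxyphenyl member and a charge of -0.07 e on S5 at the transition state of the 2-fluorophenyl member.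

And Si8, the atom that takes up H5? Its values start with a charge of 0.50 e on Si8 at the transition state of the 4-methoxyphenyl member and a charge of 0.51 e on Si8 at the transition state of the methoxymethyl member. The same two ring members complete the set with a charge of 0.52 e on Si8 at the transition state of the 2-methoxyphenyl member and a charge of 0.51 e on Si8 at the transition state of the 2-fluorophenyl member.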